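The forecaster could see the structures, the bonds that change, the level and the medium; it could see no number of the calculation.

The reaction as drawn is `CC(C)/[CH:4]=[S+:8]/[O-:9].CCOC(=O)[C:7]#[CH:1]>>CCOC(=O)[C:7]1=[CH:1][O:9][S:8][C@H:4]1C(C)C`.

As drawn, from left to right, this step is a 1,3-dipolar cycloaddition of a sulfine (a thiocarbonyl oxide) to an alkyne.

In this step, partner A is `CC(C)/[CH:4]=[S+:8]/[O-:9]`, which bears C4, S8 and O9, and partner B is `[CH:1]#[C:7]C(=O)OCC`, which bears C1 and C7. C4 bears the isopropyl group, and S8 stands between C4 and O9. C7 bears the ester group, and C1 is the terminal carbon of the triple bond. The new bonds are C4-C7 and O9-C1, and they close a ring of five atoms: C4, S8, O9, C1 and C7.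

What should the two ends of partner A do at partner B? The forecaster reasoned that C4 and O9 would both be nucleophilic toward the alkyne. It reasoned that the ester group would draw density mostly from C1. The forecaster expected the charged oxygen to find that end of the alkyne, and it expected O9-C1 to be the more advanced contact. It argued that C4-C7 should trail, because carbon-carbon bonds would be intrinsically longer and the isopropyl and ester groups would push against each other. It guessed one length for each contact on that reasoning.

Where on the path should the saddle point lie, and how high should it stand? The forecaster expected a strongly exothermic step, and it reasoned that this would put the transition state before the midpoint. The forecaster judged the transition state to be early on account of long partial bonds relative to the final ring bonds. The forecaster reasoned that bending the alkyne and breaking the sulfine conjugation would make up the cost of the barrier, and it guessed a figure for that barrier.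

The calculation locates a saddle point with a single imaginary frequency of 415i cm-1. What are the two contacts there? The optimised structure has C4-C7 measuring 2.40 Å at the transition state. The forecast of 2.35 Å for C4-C7 was 0.05 Å too short, which counts as a hit. The oxygen end of the ring shows O9-C1 measuring 1.96 Å. For this contact, the forecast of 2.05 Å for O9-C1 was 0.09 Å too long, which counts as a hit.

How far have the bonds come? The finished ring has C4-C7 measuring 1.52 Å at the product end of the path and O9-C1 measuring 1.33 Å. For the electronic picture, bond orders are Wiberg bond orders in the IAO basis and charges are IAO charges, at B3LYP-D3(BJ)/def2-SVP. The two forming bonds carry a bond order of 0.25 for C4-C7 at the transition state and a bond order of 0.39 for O9-C1. The other three changing bonds carry a bond order of 1.42 for C4-S8, a bond order of 2.42 for C7-C1 and a bond order of 1.11 for S8-O9. C4-C7 stands at 25% of its change in bond order, and O9-C1 stands at 33% of its change in bond order. The two forming bonds have made 29% of their change in bond order on average. On the position of the saddle point, the blind forecast that the transition state would be early holds: the saddle point is early.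

What kind of path runs through this point? Along the path the bonds change in one stage. In the motion across the saddle point, of the stretching of the two forming bonds in the imaginary mode, C4-C7 makes up 39%.

How much charge crosses between the partners? Here partner A has given up 0.08 e of charge at the transition state, and partner B has taken up 0.08 e of charge at the transition state.

What does all this cost in energy? Unless something else is named, an energy here is an electronic energy at ωB97M-V/def2-TZVP on geometries from B3LYP-D3(BJ)/def2-SVP in the gas phase, and a barrier is counted from the separated molecules. The step as a whole comes to a reaction energy of -62.1 kcal/mol in electronic energy between the separate, relaxed molecules of the two sides at ωB97M-V/def2-TZVP//B3LYP-D3(BJ)/def2-SVP in the gas phase.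

Distortion and interaction come next. The electronic distortion energy of partner A at B3LYP-D3(BJ)/def2-SVP in the gas phase, 10.9 kcal/mol, is larger than that of partner B, 8.9 kcal/mol. The 10.9 kcal/mol of electronic energy to distort partner A, the 8.9 kcal/mol of electronic energy to distort partner B and the electronic interaction energy of -15.5 kcal/mol between them add up to the barrier of 4.3 kcal/mol in electronic energy above the separated molecules at B3LYP-D3(BJ)/def2-SVP in the gas phase.

The climb to the saddle point comes out as a 15.7 kcal/mol barrier in electronic energy above the separated molecules at ωB97M-V/def2-TZVP//B3LYP-D3(BJ)/def2-SVP in the gas phase. The blind forecast of 19.0 kcal/mol for the barrier in electronic energy above the separated molecules at ωB97M-V/def2-TZVP//B3LYP-D3(BJ)/def2-SVP in the gas phase was 3.3 kcal/mol too high.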